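`C=[CH2:8].N[N:6](O)[CH:2]=O`

How far does the barrier of this step differ from one level of theory to another?

Let us take it slowly and begin at the saddle point, where the reacting atoms form a ring of four atoms, C8, H8, N6 and C2, in this reaction: `C=[CH2:8].N[N:6](O)[CH:2]=O>>C=[CH:8][CH:2]=O.N[NH:6]O`. Read the two sides atom by atom. On the left, H8 is bonded to C8 in `C=[CH2:8]`, and C2, the carbon with the double bond to oxygen, is bonded to N6 in `N[N:6](O)[CH:2]=O`. On the right, C2 is bonded to C8 in `C=[CH:8][CH:2]=O`, and the former H8 is bonded to N6 in `N[NH:6]O`. So two bonds form, C2-C8 and N6-H8, and two break, C8-H8 and N6-C2. N6 keeps its amino group and its hydroxyl group, and C8 keeps its double bond to the other carbon.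

The saddle point and the minima on both sides were optimised at B3LYP-D3(BJ)/def2-SVP. Every other level you meet here is a single point on those structures. Two questions are open. What barrier and what reaction energy does each level give for this step? And what is the shift in the barrier against the level of the optimisation?

Before any energy, one convention: what follows is electronic energy at B3LYP-D3(BJ)/def2-SVP in the gas phase wherever nothing else is named, with each barrier counted from the separated molecules. Reaching the saddle point costs a 61.3 kcal/mol barrier in electronic energy above the separated molecules at B3LYP-D3(BJ)/def2-SVP in the gas phase. For the two sides as drawn, the calculation has a 10.0 kcal/mol reaction energy in electronic energy between the separate, relaxed molecules of the two sides at B3LYP-D3(BJ)/def2-SVP in the gas phase.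

Now take M06-2X/def2-TZVP, as a single point on those optimised structures. The saddle point here carries a 65.8 kcal/mol barrier in electronic energy above the separated molecules at M06-2X/def2-TZVP//B3LYP-D3(BJ)/def2-SVP in the gas phase. The two sides as drawn come out with a 7.9 kcal/mol reaction energy in electronic energy between the separate, relaxed molecules of the two sides at M06-2X/def2-TZVP//B3LYP-D3(BJ)/def2-SVP in the gas phase. As for the shift, set against B3LYP-D3(BJ)/def2-SVP, M06-2X/def2-TZVP//B3LYP-D3(BJ)/def2-SVP raises the barrier, counted from the separated molecules, by 4.6 kcal/mol, both in electronic energy in the gas phase.

Then comes ωB97M-V/def2-TZVP, again a single point on those structures. This time the saddle point carries a 65.7 kcal/mol barrier in electronic energy above the separated molecules at ωB97M-V/def2-TZVP//B3LYP-D3(BJ)/def2-SVP in the gas phase. For the two sides as drawn, the computed value is a 7.0 kcal/mol reaction energy in electronic energy between the separate, relaxed molecules of the two sides at ωB97M-V/def2-TZVP//B3LYP-D3(BJ)/def2-SVP in the gas phase. The shift completes your answer: set against B3LYP-D3(BJ)/def2-SVP, ωB97M-V/def2-TZVP//B3LYP-D3(BJ)/def2-SVP raises the barrier, counted from the separated molecules, by 4.5 kcal/mol, both in electronic energy in the gas phase.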